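The forecaster thought of a fragmentation on seeing this drawing: `[O:4]=[C:5]1[CH2:9][C@H:6]2[O:1][C@@H:7]12>>[O:1]=[CH:7][CH:6]=[CH2:9].[O+:4]#[C-:5]`. I read the structures for myself. C5 carries O4 and sits in a four-membered ring with C9, C6 and C7. C6 and C7 also share a three-membered ring with O1. Three bonds break: C5-C9, C5-C7 and C6-O1. C5 leaves with O4 as carbon monoxide. O1-C7 rises to a double bond, and C9-C6 rises to a double bond as well. That gives me the task. Now I follow the forecast.

The forecaster reasoned that both small rings would open and that a very stable molecule would leave. This strongly downhill fragmentation should reach its transition state before much stretching, so the forecaster expected an early transition state. Opening the three-membered ring should release extra energy. O1 should also push electron density toward the bonds at C5. The forecaster expected the new carbonyl and the new alkene to help as well. The forecaster judged the barrier to sit far under that of a plain four-membered ketone losing carbon monoxide. C5-C9 was expected to lag and to stretch only moderately. C6-O1 was expected to open later still, since it would need to break only once C7 could accept a double bond to O1. The forecaster expected that bond to be only slightly elongated at the transition state.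

I turn to the calculation and settle the energies. Here is my convention: what follows is electronic energy at ωB97M-V/def2-TZVP on geometries from B3LYP-D3(BJ)/def2-SVP in the gas phase wherever nothing else is named, with each barrier counted from the minimum at the reactant end of the path. The overall step comes with a reaction energy of -23.0 kcal/mol in electronic energy between the minima at the two ends of the path at ωB97M-V/def2-TZVP//B3LYP-D3(BJ)/def2-SVP in the gas phase. Now the climb. The calculation gives a 60.2 kcal/mol barrier in electronic energy above the minimum at the reactant end of the path at ωB97M-V/def2-TZVP//B3LYP-D3(BJ)/def2-SVP in the gas phase. The blind forecast of 27.0 kcal/mol for the barrier in electronic energy above the minimum at the reactant end of the path at ωB97M-V/def2-TZVP//B3LYP-D3(BJ)/def2-SVP in the gas phase lies 33.2 kcal/mol under the calculated value.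

Next I go bond by bond. I begin with C5-C9. The path takes it from C5-C9 at 1.56 Å at the reactant end of the path to C5-C9 at 1.96 Å at the transition state. The forecast of 2.00 Å for C5-C9 is 0.04 Å longer than the calculated value and counts as a hit.

Now the epoxide bond. The path runs from C6-O1 at 1.41 Å at the reactant end of the path to C6-O1 at 2.06 Å at the transition state. The forecast of 1.75 Å for C6-O1 is 0.31 Å shorter than the calculated value.

One breaking bond remains. Its course runs from C5-C7 at 1.53 Å at the reactant end of the path to C5-C7 at 1.70 Å at the transition state.

What moves at the saddle point? The optimised structure has a single imaginary frequency of 772i cm-1. Within that motion, C5-C9 makes up 53% of the stretching of the three breaking bonds in the imaginary mode. The next share is this: C6-O1 makes up 31% of the stretching of the three breaking bonds in the imaginary mode. The last share completes the set: C5-C7 makes up 16% of the stretching of the three breaking bonds in the imaginary mode.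

Lengths give me distance, and I want progress too. For that I fix my terms: the bond orders are of Wiberg's kind, in the IAO basis and the charges are IAO charges, at B3LYP-D3(BJ)/def2-SVP. The saddle point has C5-C9 with a bond order of 0.51 at the transition state, C6-O1 with a bond order of 0.40 and C5-C7 with a bond order of 0.72.

And the three bonds whose order goes up? The same structure shows O4-C5 with a bond order of 2.17, C9-C6 with a bond order of 1.40 and O1-C7 with a bond order of 1.25.

How far has each breaking bond come? C5-C9 has made 46% of its change in bond order. C6-O1 has made 62% of its change in bond order. C5-C7 has made 24% of its change in bond order. The forecast that C5-C9 would lag and C6-O1 would open later still does not hold: C6-O1 has come furthest, and C5-C9 is ahead of C5-C7. For the whole set, on average the three breaking bonds stand at 44% of their change in bond order.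

Where does that leave the transition state? The blind forecast that the transition state would be early does not hold: this is a central transition state.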